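What has to happen to the atoms in `CCC[CH2:6][C:7]Cl>>CCC/[CH:6]=[CH:7]\Cl`?

H6-C7 has to form and H6-C6 has to break: those are the two changes the drawing demands of the hydrogen. Now compare the two sides atom by atom. On the left, C7 carries the chlorine, is joined to C6 and bears no hydrogen at all. C6 carries two hydrogens, H6 among them, and the propyl chain. On the right, each of the two carbons bears one hydrogen, the chlorine is still on C7 and the propyl chain is still on C6. C6-C7 rises to a double bond.

As drawn, from left to right, this step is a 1,2-shift of hydrogen in a singlet carbene.

So H6 has to cross from C6 to the neighbouring C7, while the chlorine and the chain keep their places. Where does H6 stand at the saddle point, and is it nearer one carbon than the other? The optimised structure has H6-C7 at 1.36 Å and H6-C6 at 1.29 Å at the transition state. To compare these with the ends of the path, take an H6-C6 distance of 1.11 Å at the reactant end of the path and an H6-C7 distance of 1.09 Å at the product end of the path.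

Bond orders are Wiberg bond orders in the IAO basis and charges are IAO charges, at B3LYP-D3(BJ)/def2-SVP. How far has each bond come, then, and what is happening between the two carbons? The saddle point carries an H6-C7 bond order of 0.42 at the transition state, an H6-C6 bond order of 0.49 and a C6-C7 bond order of 1.44. H6-C7 stands at 42% of its change in bond order, and H6-C6 stands at 45% of its change in bond order. Where between reactant and product does that place the saddle point? The two forming and breaking bonds have made 43% of their change in bond order on average, and the saddle point is central. Is there any stop on the way from one side to the other? The path runs in one stage.

Which of the two carbons takes on negative charge as the hydrogen crosses? For the carbon that receives it, the path opens with a charge of -0.15 e on C7 at the reactant end of the path and reaches a charge of -0.27 e on C7 at the transition state. For the carbon that gives it up, the path opens with a charge of -0.26 e on C6 at the reactant end of the path and reaches a charge of -0.13 e on C6 at the transition state.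

How high is the climb to this saddle point? Energies are given in electronic energy at ωB97M-V/def2-TZVP//B3LYP-D3(BJ)/def2-SVP in the gas phase, unless something else is named, and a barrier is counted from the reactant at its lowest located minimum. The calculation gives a barrier in electronic energy above the reactant at its lowest located minimum at ωB97M-V/def2-TZVP//B3LYP-D3(BJ)/def2-SVP in the gas phase that comes to 7.9 kcal/mol. And where does the step end? It closes with a -59.3 kcal/mol reaction energy in electronic energy between the separate, relaxed molecules of the two sides at ωB97M-V/def2-TZVP//B3LYP-D3(BJ)/def2-SVP in the gas phase.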